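The bonds to be made and broken carry labels on their non-hydrogen atoms in the reaction as drawn, `N[C:7](=O)[CH3:3].[H]/N=[N:6]/[H]>>[CH4:3].[H]/N=[N:6]/[C:7](N)=O`. What changes in this step is this: a carbon-hydrogen bond forms, a carbon-nitrogen bond forms, a carbon-carbon bond breaks and a hydrogen-nitrogen bond breaks; the class of this step holds steps that start from two molecules, taken from a public data set and computed anew, that share one pattern of such changes with it. The sorting looks at the changing bonds and at which of them share an atom, at nothing beyond in the molecules; the members hold up to 10 non-hydrogen atoms. The amide `[CH3:3][C:7](N)=O` is acetamide: C7 is its carbonyl carbon, with a double bond to oxygen, a single bond to an amino group and a single bond to the methyl carbon C3, which bears three hydrogens. The other reactant, `[H]/N=[N:6]/[H]`, is diazene: two nitrogens joined by a double bond, each bearing one hydrogen; N6 is one of these nitrogens and H6 is the hydrogen on it. The C3-C7 bond breaks between the methyl carbon and the carbonyl carbon, and the N6-H6 bond breaks on the diazene. The C3-H6 bond forms between the methyl carbon and the hydrogen from nitrogen, and the C7-N6 bond forms between the carbonyl carbon and the nitrogen. At the saddle point the reacting atoms C3, H6, N6 and C7 form a ring of four atoms. One product is methane, `[CH4:3]`, where C3 now bears four hydrogens, the former H6 among them. In the other product, `[H]/N=[N:6]/[C:7](N)=O`, N6 now bears C7, and C7 bears the amino group, the oxygen and N6. One level throughout, B3LYP-D3(BJ)/def2-SVP, geometries and harmonic frequencies included; 298.15 K, ideal gases at 1 atm each; in this class two molecules meet at the saddle point; each barrier is taken from the separated molecules. Zero-point energy, thermal enthalpy and entropy all change on the way up; the first two changes, and minus the temperature times the third, make the electronic barrier a free energy of activation. This step's barrier is 77.6 kcal/mol in electronic energy and 85.8 kcal/mol in free energy: a correction of +8.2 kcal/mol. At the saddle point the two partners travel and tumble as one body; the free motion that is lost shows in the entropy term, +12.0 kcal/mol by itself. Counted over 88 of the class's steps, the correction has a median of +9.7 kcal/mol; the middle four fifths reach from +8.3 kcal/mol to +11.2 kcal/mol; the step told here lies under that range. For a further step of the class: its electronic barrier plus 9.7 kcal/mol, margin 1.5 kcal/mol: enough in at least four of five counted steps. Here: 87.3 kcal/mol by the sum, 85.8 kcal/mol by the calculation: 1.5 kcal/mol apart, inside the margin; the margin is the longer of that range's two sides from the median, so a step beyond the end nearer the median can still lie inside it. B3LYP-D3(BJ)/def2-SVP puts this step's electronic barrier too low: on the same geometries ωB97M-V/def2-TZVP gives 89.2 kcal/mol.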